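The ring of atoms in which the bonds change has five members at the saddle point, and the labels of the reaction as drawn name them: `[CH2:2]=[N+:3]=[N-:4].FC(F)(F)Oc1ccc([C:6]#[N:1])cc1>>FC(F)(F)Oc1ccc([C:6]2=[N:1][N:4]=[N:3][CH2:2]2)cc1`. As drawn, from left to right, this step is a 1,3-dipolar cycloaddition of a diazo compound to a nitrile.

One reactant, `[CH2:2]=[N+:3]=[N-:4]`, is diazomethane. Its three-atom chain consists of the methylene carbon C2, the central nitrogen N3 and the terminal nitrogen N4. C2 carries two hydrogens and no other substituent. As drawn, C2-N3 and N3-N4 are both double bonds, N3 has a formal positive charge and N4 a formal negative charge.

The other reactant, `[N:1]#[C:6]c1ccc(OC(F)(F)F)cc1`, is a benzene ring with two groups para to each other: a cyano group and a trifluoromethoxy group, attached to the ring through its oxygen. In the cyano group, C6 is attached to a ring carbon and N1 is the terminal atom, and C6-N1 is drawn as a triple bond. The trifluoromethoxy group stands across the benzene ring from C6, and none of its atoms carries a label.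

Two bonds form. C2-C6 is a new bond between the methylene carbon and the cyano carbon. N4-N1 is a new bond between the two terminal nitrogens. C2-N3 drops to a single bond, and C6-N1 drops to a double bond. N3-N4 is drawn as a double bond on both sides of the reaction.

The product, `FC(F)(F)Oc1ccc([C:6]2=[N:1][N:4]=[N:3][CH2:2]2)cc1`, contains a new ring of five atoms with three nitrogens in a row and carries no formal charge. In it, C2 is a methylene carbon bonded to C6 and N3, and C6 bears the benzene ring.

Counted from the separated molecules; in this class two molecules meet at the saddle point; all at B3LYP-D3(BJ)/def2-SVP, geometries and harmonic frequencies too, as ideal gases at 298.15 K and 1 atm each. The Gibbs free energy of activation is the electronic barrier plus the changes in zero-point energy and thermal enthalpy, plus the entropy term, which is minus the temperature times the change in entropy. In electronic energy 17.9 kcal/mol, in free energy 31.7 kcal/mol: this reaction's correction comes to +13.8 kcal/mol. Two molecules become one unit at the saddle point, so free motion turns into vibration: the entropy term alone comes to +12.9 kcal/mol. 47 reactions of the class are counted: their median correction is +13.9 kcal/mol, and four of five run from +12.7 kcal/mol to +14.6 kcal/mol; here it lies inside that range. For a further reaction of the class: its electronic barrier plus 13.9 kcal/mol, margin 1.2 kcal/mol: enough in at least four of five counted reactions. Here: 17.9 kcal/mol plus 13.9 kcal/mol makes 31.8 kcal/mol, against 31.7 kcal/mol computed: 0.1 kcal/mol apart, inside the margin.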